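How high is the barrier when an aryl radical reaches for the inner carbon of its own allyl group? We write the step like this: `c1cc([c:2]c(c1OC)N(C(=O)c1nc(sc1)C1CCN(CC1)C(c1cnn(c1C)-c1ccccc1)=O)C[CH:4]=[CH2:6])C(=O)N>>c1(ccccc1)-n1c(c(C(N2CCC(CC2)c2scc(C(N3C[C@@H:4]([c:2]4c(ccc(OC)c34)C(=O)N)[CH2:6])=O)n2)=O)cn1)C`. The step is an attack of an aryl radical on an allyl group that makes a five-membered ring.

Let us read the labels. C2 is the ring carbon that carries the unpaired electron, and its two neighbours in the benzene ring bear the primary amide group and the nitrogen. That nitrogen also holds an acyl group and the allyl group, whose methylene links it to C4, the inner alkene carbon; C6 is the terminal alkene carbon. C4-C2 forms, no bond breaks, and C6-C4 falls to a single bond. In the product, C6 is a methylene end with the unpaired electron.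

How far apart are C2 and C4 at the transition state? And how far has C6-C4 stretched there? The calculation places C4-C2 at 2.26 Å at the transition state, beside C4-C2 of length 1.53 Å at the product end. For the alkene bond we have a C6-C4 length of 1.32 Å at the path's reactant end, C6-C4 at 1.35 Å in the transition state and C6-C4 at 1.48 Å in the path's last minimum.

Now we turn to the energies: counting starts at the minimum at the start of the path, with gas-phase free energy (1 atm, 298 K, Grimme's treatment of low modes). OrbMol v2 (a neural network potential) yielded both geometries and energies.

How high is the step, then? It has a barrier that comes to 4.2 kcal/mol. And where does it finish? The step comes with a reaction energy of -26.8 kcal/mol from one end of the path to the other. A single starting conformer stands behind the barrier. The potential imitates ωB97M-V/def2-TZVPD.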